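Question: for the step `COC[NH2+:1][BH3-:5].C[C@@H](F)[CH:8]=[O:6]>>COC[NH:1][BH2:5].C[C@@H](F)[CH2:8][OH:6]`, what does the transition state look like and how high is the barrier?

On seeing the two structures, the forecaster thought that the amine borane would act as a reductant with two working ends toward the aldehyde. It pictured H5 leaving B5 as a hydride and H1 leaving N1 as a proton. As drawn, from left to right, this step is a transfer of two hydrogens from an amine borane to a carbonyl group. Partner A is `[BH3-:5][NH2+:1]COC`, which bears N1, H5, H1 and B5, and partner B is `C[C@@H](F)[CH:8]=[O:6]`, which bears O6 and C8.

The structures can be read directly. In partner A, N1 carries H1, one further hydrogen and a methoxymethyl group, and B5 carries H5 and two further hydrogens. N1 is drawn with a positive formal charge and B5 with a negative one. In partner B, C8 is doubly bonded to O6 and carries one hydrogen and a carbon that bears fluorine and a methyl group. Four bonds are drawn as changing: H1-O6 and H5-C8 form, while H1-N1 and B5-H5 break. C8-O6 drops to a single bond. On the right, H1 and H5 have left N1 and B5, the formal charges are gone, and that side of the reaction is `[BH2:5][NH:1]COC`. The other product is `C[C@@H](F)[CH2:8][OH:6]`, in which the former H5 sits on C8 and the former H1 on O6.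

The forecaster reasoned that the fluorine would draw electron density away and make C8 a better hydride acceptor. It thought the methyl group on that same carbon would counter this slightly. The methoxymethyl group was thought to be electron-withdrawing through its oxygen. The forecaster reasoned that this group would make H1 more acidic, and that it would also slightly reduce the hydridic character of B5-H5. The forecaster concluded that these effects should leave the barrier a little under that of a plain parent pair. It reasoned that the free energy should also carry an entropic penalty for bringing two molecules together in a tight cyclic arrangement. It judged that this penalty would decide the level of the barrier. For the geometry, the forecaster expected a central transition state, with H1-N1 modestly stretched and H1-O6 still long.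

The calculation now takes over. The setting, unless another is named: free energy (harmonic, 1 atm), ωB97M-V/def2-TZVP//B3LYP-D3(BJ)/def2-SVP, the gas phase, with a barrier measured from the separated molecules.

The balance of the whole step comes out as a reaction energy of -23.8 kcal/mol at ωB97M-V/def2-TZVP//B3LYP-D3(BJ)/def2-SVP in the gas phase, in free energy (harmonic, 1 atm), between the separate, relaxed molecules of the two sides. For the climb, the calculation gives a barrier of 15.6 kcal/mol at ωB97M-V/def2-TZVP//B3LYP-D3(BJ)/def2-SVP in the gas phase, in free energy (harmonic, 1 atm), above the separated molecules. The blind forecast of 27.0 kcal/mol for the barrier in free energy (harmonic, 1 atm) above the separated molecules at ωB97M-V/def2-TZVP//B3LYP-D3(BJ)/def2-SVP in the gas phase turned out 11.4 kcal/mol too high.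

The path has a single stage, and the saddle point carries a single imaginary frequency of 545i cm-1.

Two hydrogens move, so the lengths come in two groups, one around H1 and one around H5. On the nitrogen side the path runs from H1-N1 at 1.03 Å at the reactant end of the path to H1-N1 at 1.12 Å at the transition state. The forecast of 1.15 Å for H1-N1 turned out 0.03 Å too long, which counts as a hit. On the oxygen side, the optimised structure places H1-O6 at 1.43 Å, against H1-O6 at 0.97 Å at the product end of the path. The blind forecast of 1.45 Å for H1-O6 at the transition state turned out 0.02 Å too long, which counts as a hit. The other hydrogen, H5, moves between B5-H5 at 1.23 Å at the reactant end of the path and H5-C8 at 1.10 Å at the product end of the path. Its two bonds in between show B5-H5 at 1.37 Å at the transition state and H5-C8 at 1.38 Å. H5-C8 makes up 46% of the stretching of the four forming and breaking bonds in the imaginary mode, and B5-H5 makes up 17% of the stretching of the four forming and breaking bonds in the imaginary mode.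

The distribution of electrons is the next question. By bond order is meant the Wiberg bond order in the IAO basis, by charge the IAO charge, at B3LYP-D3(BJ)/def2-SVP. Charge passes between the molecules: partner A has given up 0.30 e of charge at the transition state, and partner B has taken up 0.30 e of charge at the transition state. Within this shift, O6 carries a charge of -0.39 e on O6 at the reactant end of the path and then a charge of -0.56 e on O6 at the transition state. B5 shows a charge of -0.36 e on B5 at the reactant end of the path and then a charge of -0.17 e on B5 at the transition state. The migrating hydrogen H5 has a charge of -0.05 e on H5 at the reactant end of the path and then a charge of 0.05 e on H5 at the transition state.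

Each partner pays for taking on the geometry of the saddle point. The electronic distortion energy of partner A at B3LYP-D3(BJ)/def2-SVP in the gas phase, 16.7 kcal/mol, is larger than that of partner B, 14.0 kcal/mol. Next comes an electronic interaction energy of -35.3 kcal/mol between the two distorted partners at the transition state at B3LYP-D3(BJ)/def2-SVP in the gas phase.

How far have the bonds come? Among the two forming bonds, the bond order of H5-C8 at the transition state, 0.42, is larger than that of H1-O6, 0.24. Among the two breaking bonds, the bond order of B5-H5 at the transition state, 0.51, is smaller than that of H1-N1, 0.64. The carbonyl bond shows a bond order of 1.38 for C8-O6 at the transition state, and the bond between boron and nitrogen shows a bond order of 0.89 for B5-N1. Measured against the two ends of the path, H5-C8 has made 45% of its change in bond order, and B5-H5 has made 47% of its change in bond order. For the two bonds at H1, H1-O6 has made 23% of its change in bond order, and H1-N1 has made 23% of its change in bond order. On average the four forming and breaking bonds stand at 35% of their change in bond order. The blind forecast that the transition state would be central does not hold: the saddle point is early.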